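Start from the reaction with its labelled atoms: `O=c1o[cH:2][c:9](C(F)(F)F)[cH:5][cH:3]1.O=[N+]([O-])c1ccc([C:1]#[CH:8])cc1>>O=C1O[C@H:2]2[C:9](C(F)(F)F)=[CH:5][C@@H:3]1[C:1](c1ccc([N+](=O)[O-])cc1)=[CH:8]2`. As drawn, from left to right, this step is a Diels-Alder reaction of a 2-pyrone with an alkyne.

Which bonds have to be made? You need two, C3-C1 and C2-C8. And which have to be broken? As drawn, no bond breaks outright, but four bonds change their order. C3-C5 drops to a single bond, C9-C2 drops to a single bond, and C5-C9 rises to a double bond. C1-C8 goes from a triple bond to a double bond.

Now, where do these atoms sit? The pyrone is a six-membered ring holding one oxygen atom, with a carbonyl carbon right beside it. C2 stands next to the ring oxygen and bears a hydrogen. C3 stands next to the carbonyl carbon and also bears a hydrogen. Between them lie C9, which bears the trifluoromethyl group, and C5, which bears a hydrogen. The partner is a terminal alkyne: C8 bears a hydrogen, and C1 bears a phenyl ring with a nitro group para to the alkyne.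

You can see which end goes where: C3, beside the carbonyl carbon, bonds to the aryl-bearing C1, and C2, beside the ring oxygen, bonds to the hydrogen-bearing C8.

What is new in the product? It holds a new six-membered carbon ring, and the link of ring oxygen and carbonyl carbon now bridges C2 and C3. Each of these two atoms keeps its hydrogen and has a new carbon neighbour.

Both barriers are electronic energies in the gas phase, counted from the separated molecules, on geometries from B3LYP-D3(BJ)/def2-SVP. This step's barrier reads 15.9 kcal/mol at B3LYP-D3(BJ)/def2-SVP and 22.8 kcal/mol at ωB97M-V/def2-TZVP, a move by +6.9 kcal/mol. Of its class 163 steps are computed alike: for them that move has a median of +4.7 kcal/mol, and eight of ten lie between +4.0 kcal/mol and +7.1 kcal/mol: this step lies inside that span. For a next step of this class computed alike: add the class's median to the barrier at B3LYP-D3(BJ)/def2-SVP and allow for 2.4 kcal/mol: in eight of ten or more of these steps the sum lay that near the barrier at ωB97M-V/def2-TZVP. For this step too the sum came within the allowance: 20.6 kcal/mol, 2.2 kcal/mol from its barrier at ωB97M-V/def2-TZVP; taken as it is, the barrier at B3LYP-D3(BJ)/def2-SVP misses that at ωB97M-V/def2-TZVP by 6.9 kcal/mol; this step is one of the 163 steps counted.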